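Aryl on one ring carbon, hydrogen on the other, methyl on one alkyne carbon and hydrogen on the other: these are the groups at the reacting atoms of `FC(F)(F)c1cccc(-[c:5]2[n:6][n:2][cH:9][n:7][n:11]2)c1.C[C:3]#[CH:1]>>C[C:3]1=[CH:1][C@:5]2(c3cccc(C(F)(F)F)c3)[N:6]=[N:2][C@H:9]1[N:7]=[N:11]2`. As drawn, from left to right, this step is a Diels-Alder reaction of an azine with an alkyne. The azine is a tetrazine, a six-membered ring of four nitrogens and two carbons in the sequence C5, N6, N2, C9, N7, N11. C5 bears a phenyl ring, and that phenyl ring carries a trifluoromethyl group meta to its bond to C5; C9 bears hydrogen. The alkyne is propyne, with the methyl group on C3 and hydrogen on C1. Two bonds form, and the drawing fixes which end goes where: C5-C1 joins the aryl-bearing ring carbon to the hydrogen-bearing alkyne carbon, and C9-C3 joins the hydrogen-bearing ring carbon to the methyl-bearing alkyne carbon. In the same step C1-C3 drops to a double bond. The ring bonds C5-N6, C5-N11, N2-C9 and N7-C9 each drop to a single bond, and N6-N2 and N11-N7 each rise to a double bond. New in the product is a bicyclic skeleton: C5 and C9 are bridgehead carbons linked by three two-atom bridges, one of carbon and two of nitrogen. C5 now bears the aryl group, N6, N11 and C1; C9 bears hydrogen, N2, N7 and C3. The geometries come from B3LYP-D3(BJ)/def2-SVP; the barriers, electronic energies in the gas phase, count from the separated molecules. At M06-2X/def2-TZVP this step's barrier is 17.5 kcal/mol, at ωB97M-V/def2-TZVP 17.2 kcal/mol: a move by -0.3 kcal/mol. That move has a median of -0.2 kcal/mol in its class (182 steps computed alike) and runs from -0.7 kcal/mol to +0.2 kcal/mol in eight of ten: this step lies inside that span. A small median move, -0.2 kcal/mol: the allowance is what to mind; on a next step computed alike the M06-2X/def2-TZVP barrier and the class's median together estimate the barrier that ωB97M-V/def2-TZVP would give, allowance 0.5 kcal/mol: for eight of ten or more of the counted steps the allowance was enough. With no median added, this step's two barriers, 17.5 kcal/mol and 17.2 kcal/mol, are 0.3 kcal/mol apart; once the median is added the distance is 0.1 kcal/mol (the sum: 17.3 kcal/mol): within the allowance. This step is one of the 182 steps counted.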